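Student: If I keep one saddle point and only change the level of theory, how far does the barrier differ?

Let us begin with the drawing: `Fc1cccc([N:7]=[N+:1]=[N-:2])c1.C[C:5]1=[C:9](C)C(=O)OC1=O>>C[C@@:5]12C(=O)OC(=O)[C@:9]1(C)[N:2]=[N:1][N:7]2c1cccc(F)c1`. On the left, N7 carries a benzene ring with a fluorine atom meta to it, N1 stands in the middle of the azide chain, and N2 is the end of that chain with nothing else attached. In the other molecule, C5 and C9 share the double bond. Each of them bears a methyl group and a carbonyl carbon of a five-membered cyclic anhydride. On the right, N7-C5 and N2-C9 are new bonds, while C5-C9 drops to a single bond and N7-N1 drops to a single bond.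

As drawn, from left to right, this step is a 1,3-dipolar cycloaddition of an azide to an alkene.

At the saddle point the reacting atoms form a ring of five atoms. That saddle point and the minima on both sides were optimised at B3LYP-D3(BJ)/def2-SVP, and every other level here is a single point on those geometries. So the open questions are these: which way does each single point shift the barrier, and by how much? How high is the barrier at each level? Energies are given in electronic energy at B3LYP-D3(BJ)/def2-SVP in the gas phase and a barrier is counted from the separated molecules, unless something else is named.

Begin with the single point whose name opens like that of the geometry's own level: from B3LYP-D3(BJ)/def2-SVP to B3LYP/6-31G(d)//B3LYP-D3(BJ)/def2-SVP the barrier, counted from the separated molecules, rises by 9.7 kcal/mol; both barriers are in electronic energy in the gas phase. Then a different name: from B3LYP-D3(BJ)/def2-SVP to M06-2X/6-311+G(d,p)//B3LYP-D3(BJ)/def2-SVP the barrier, counted from the separated molecules, rises by 4.6 kcal/mol; both barriers are in electronic energy in the gas phase. For the third single point, from B3LYP-D3(BJ)/def2-SVP to PBE0-D3(BJ)/def2-TZVP//B3LYP-D3(BJ)/def2-SVP the barrier, counted from the separated molecules, rises by 4.4 kcal/mol; both barriers are in electronic energy in the gas phase. The last two names begin with the same Greek letter. For the first of them, from B3LYP-D3(BJ)/def2-SVP to ωB97M-V/def2-TZVP//B3LYP-D3(BJ)/def2-SVP the barrier, counted from the separated molecules, rises by 5.9 kcal/mol; both barriers are in electronic energy in the gas phase. For the second, from B3LYP-D3(BJ)/def2-SVP to ωB97X-D/6-311+G(d,p)//B3LYP-D3(BJ)/def2-SVP the barrier, counted from the separated molecules, rises by 5.1 kcal/mol; both barriers are in electronic energy in the gas phase.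

Now for the barriers themselves, level by level, in that same order. With the saddle point and the minima on both sides kept as optimised at B3LYP-D3(BJ)/def2-SVP, the barrier in electronic energy above the separated molecules in the gas phase comes to 14.1 kcal/mol at B3LYP-D3(BJ)/def2-SVP, 23.8 kcal/mol at B3LYP/6-31G(d), 18.7 kcal/mol at M06-2X/6-311+G(d,p), 18.5 kcal/mol at PBE0-D3(BJ)/def2-TZVP, 20.0 kcal/mol at ωB97M-V/def2-TZVP and 19.2 kcal/mol at ωB97X-D/6-311+G(d,p).

One question is left: how far apart do the two sides of the step lie at each level? The geometry's own level gives a -17.4 kcal/mol reaction energy at B3LYP-D3(BJ)/def2-SVP in the gas phase, in electronic energy, between the separate, relaxed molecules of the two sides. The single point whose name opens alike gives a -7.4 kcal/mol reaction energy at B3LYP/6-31G(d)//B3LYP-D3(BJ)/def2-SVP in the gas phase, in electronic energy, between the separate, relaxed molecules of the two sides. Next stands a -20.5 kcal/mol reaction energy at M06-2X/6-311+G(d,p)//B3LYP-D3(BJ)/def2-SVP in the gas phase, in electronic energy, between the separate, relaxed molecules of the two sides. After it comes a -17.4 kcal/mol reaction energy at PBE0-D3(BJ)/def2-TZVP//B3LYP-D3(BJ)/def2-SVP in the gas phase, in electronic energy, between the separate, relaxed molecules of the two sides. The two names with the Greek letter give a -20.2 kcal/mol reaction energy at ωB97M-V/def2-TZVP//B3LYP-D3(BJ)/def2-SVP in the gas phase, in electronic energy, between the separate, relaxed molecules of the two sides and a -20.7 kcal/mol reaction energy at ωB97X-D/6-311+G(d,p)//B3LYP-D3(BJ)/def2-SVP in the gas phase, in electronic energy, between the separate, relaxed molecules of the two sides.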